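`C[C@H:8](C1CCC1)[OH:5].C1CC1[CH:6]=[O:1]`

Let me look at what is drawn. C8 carries a methyl group, a cyclobutyl ring, the hydroxyl oxygen O5 and the hydrogen H8. H5 sits on O5. C6 is an aldehyde carbon: it bears a cyclopropyl ring and is double-bonded to O1. I write the step out: `C[C@H:8](C1CCC1)[OH:5].C1CC1[CH:6]=[O:1]>>C[C:8](C1CCC1)=[O:5].C1CC1[CH2:6][OH:1]`. As drawn, from left to right, this step is an uncatalysed transfer of two hydrogens from an alcohol to a carbonyl group.

I track the atoms. H8-C8 breaks and H8-C6 forms. O5-H5 breaks and H5-O1 forms. That makes two bonds forming and two breaking. C8-O5 rises to a double bond, and C6-O1 drops to a single bond. On the left stand a secondary alcohol and an aldehyde. On the right stand a ketone and a primary alcohol.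

How high is the pass? Before any number, I take up the forecaster's line. The forecaster pictured both hydrogens moving in one cyclic arrangement. Such a transfer should be demanding with no acid, base or metal to polarize the carbonyl. The forecaster reasoned that H8 would have to move between two weakly polarized carbons. The proton shuttle should offset only part of the cost of bringing both hydrogens to midpoint positions at once. The forecaster expected the groups on C8 and C6 to help a little and the core process to stay demanding.

And the overall energy? The forecaster reasoned that a ketone would be better stabilized by its two alkyl groups than an aldehyde by its one. That asymmetry should make the exchange run downhill. Conjugation of the cyclopropyl ring with the aldehyde carbonyl should trim the gain.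

Now I commit to numbers. I need a convention first: what follows is electronic energy at ωB97M-V/def2-TZVP on geometries from B3LYP-D3(BJ)/def2-SVP in the gas phase, with each barrier counted from the separated molecules, wherever nothing else is named. The calculation gives a 27.4 kcal/mol barrier at ωB97M-V/def2-TZVP//B3LYP-D3(BJ)/def2-SVP in the gas phase, in electronic energy, above the separated molecules. The blind forecast of 34.0 kcal/mol for the barrier in electronic energy above the separated molecules at ωB97M-V/def2-TZVP//B3LYP-D3(BJ)/def2-SVP in the gas phase came out 6.6 kcal/mol too high.

Next, the kind of energy. Zero-point energy comes in first, and the saddle point stands at a 24.4 kcal/mol barrier at ωB97M-V/def2-TZVP//B3LYP-D3(BJ)/def2-SVP in the gas phase, in electronic energy with zero-point energy, above the separated molecules. Enthalpy is next, with a 23.9 kcal/mol barrier at ωB97M-V/def2-TZVP//B3LYP-D3(BJ)/def2-SVP in the gas phase, in enthalpy, above the separated molecules. The free energy of activation is the difference in free energy between the starting state and the saddle point, the quantity that governs the rate of the step. The harmonic treatment brings a 36.6 kcal/mol barrier at ωB97M-V/def2-TZVP//B3LYP-D3(BJ)/def2-SVP in the gas phase, in free energy (harmonic, 1 atm), above the separated molecules. Treating the low modes after Grimme leaves me with a 37.7 kcal/mol barrier at ωB97M-V/def2-TZVP//B3LYP-D3(BJ)/def2-SVP in the gas phase, in free energy (low modes after Grimme, 1 atm), above the separated molecules. Finally I move the standard state and arrive at a 35.8 kcal/mol barrier at ωB97M-V/def2-TZVP//B3LYP-D3(BJ)/def2-SVP in the gas phase, in free energy (low modes after Grimme, 1 M), above the separated molecules.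

Now the zero. So far I have counted from the separated molecules. The two partners also form a complex, the minimum at the reactant end of the path. From that complex the calculation yields a 34.4 kcal/mol barrier at ωB97M-V/def2-TZVP//B3LYP-D3(BJ)/def2-SVP in the gas phase, in electronic energy, above the complex of the two partners. The free-energy count from there stands at a 31.8 kcal/mol barrier at ωB97M-V/def2-TZVP//B3LYP-D3(BJ)/def2-SVP in the gas phase, in free energy (low modes after Grimme, 1 M), above the complex of the two partners.

Where does the step lead? The path has a -1.3 kcal/mol reaction energy at ωB97M-V/def2-TZVP//B3LYP-D3(BJ)/def2-SVP in the gas phase, in electronic energy, between the minima at the two ends of the path. The molecules show a -1.7 kcal/mol reaction energy at ωB97M-V/def2-TZVP//B3LYP-D3(BJ)/def2-SVP in the gas phase, in electronic energy, between the separate, relaxed molecules of the two sides. The blind forecast of -3.0 kcal/mol for the reaction energy in electronic energy between the separate, relaxed molecules of the two sides at ωB97M-V/def2-TZVP//B3LYP-D3(BJ)/def2-SVP in the gas phase came out 1.3 kcal/mol too low, which counts as a hit.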